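Notes to self on the ketone pair. The reaction as drawn for the first member is `[BH3-:5][NH3+:3].c1ccc([C:6](C2CC2)=[O:7])cc1>>[BH2:5][NH2:3].c1ccc([C@@H:6](C2CC2)[OH:7])cc1`. C6 is the carbonyl carbon, and here it carries a phenyl ring and a cyclopropyl ring. The second ketone is `COC[C:6](=[O:7])c1ccccc1`, with a phenyl ring on C6 too and a methoxymethyl group in place of the cyclopropyl ring. The partner in both is `[BH3-:5][NH3+:3]`. H5 goes from B5 to C6, and H3 goes from N3 to O7. H5-C6 and H3-O7 form, B5-H5 and H3-N3 break, and C6-O7 drops to a single bond. The one change sits directly on C6, an atom that gains a bond.

The forecaster reasoned that the barrier would depend mainly on how electrophilic C6 is. It expected the cyclopropyl ring to conjugate with the carbonyl much as a vinyl group would, and it thought this would make the carbonyl less willing to accept hydride. The forecaster thought the ether oxygen of the methoxymethyl group would pull electron density through the methylene, and that C6 would end up more positive. The forecaster expected the methoxymethyl member to have the lower barrier, and it guessed a size for the gap.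

For the energies, the level is ωB97M-V/def2-TZVP//B3LYP-D3(BJ)/def2-SVP in the gas phase and the energies are given in electronic energy, unless something else is named; a barrier is counted from the separated molecules. The blind forecast that the methoxymethyl member would have the lower barrier holds: the barrier in electronic energy above the separated molecules at ωB97M-V/def2-TZVP//B3LYP-D3(BJ)/def2-SVP in the gas phase for the methoxymethyl member, 6.9 kcal/mol, is lower than that for the cyclopropyl member, 8.7 kcal/mol. On the size of the gap, the blind forecast of 2.5 kcal/mol for the gap by which the methoxymethyl member would lie below the other, both barriers taken in electronic energy above the separated molecules at ωB97M-V/def2-TZVP//B3LYP-D3(BJ)/def2-SVP in the gas phase, came out 0.7 kcal/mol too large, which counts as a hit. Member against member, the barrier in electronic energy above the separated molecules at ωB97M-V/def2-TZVP//B3LYP-D3(BJ)/def2-SVP in the gas phase of the methoxymethyl member lies 1.8 kcal/mol below that of the cyclopropyl member.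

Now each transition state, bond by bond, beginning at C6, where the group sits. The bond orders are of Wiberg's kind, in the IAO basis, at B3LYP-D3(BJ)/def2-SVP. For the hydrogen passing from boron to carbon, B5-H5 and H5-C6 are about equally far along at the transition state of the cyclopropyl member, and B5-H5 and H5-C6 are about equally far along at the transition state of the methoxymethyl member. Next comes H3, on its way from N3 to O7. At the transition state of the cyclopropyl member, H3-O7 and H3-N3 are about equally far along, and H3-O7 and H3-N3 are about equally far along at the transition state of the methoxymethyl member. At O7 the two members can be set side by side: the share of its change in bond order that H3-O7 has made at the transition state of the cyclopropyl member, 35%, is larger than that at the transition state of the methoxymethyl member, 29%. Within the methoxymethyl member, at the transition state of the methoxymethyl member, H3-O7 is less advanced than B5-H5, and at the transition state of the methoxymethyl member, H3-N3 is less advanced than B5-H5. For the remaining measures, the two members are about the same in the mean share of their change in bond order that the four forming and breaking bonds have made, the share of its change in bond order that H5-C6 has made, the share of its change in bond order that H3-N3 has made, the share of its change in bond order that B5-H5 has made and the synchronicity, all at the transition state.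

At the end of the step, the reaction energy in electronic energy between the separate, relaxed molecules of the two sides at ωB97M-V/def2-TZVP//B3LYP-D3(BJ)/def2-SVP in the gas phase for the methoxymethyl member, -21.3 kcal/mol, is lower than that for the cyclopropyl member, -16.2 kcal/mol. One last note on the barriers: the barrier in electronic energy above the separated molecules at B3LYP-D3(BJ)/def2-SVP in the gas phase for the cyclopropyl member, 3.6 kcal/mol, is higher than that for the methoxymethyl member, 1.5 kcal/mol.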